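The forecaster reasoned that the product, a fused cage paid for with the carbonyl group, should lie high above the reactant. The forecaster inferred that the transition state would therefore be late. That is the first thought, and the other guesses hang on it.

The structures themselves can be read plainly. The reactant `C1[C:9](=[O:1])C[N:6]1[CH3:5]` is a ring of four atoms with a carbonyl group at C9 and a methyl group, C5, on the ring nitrogen N6. In the product `C1[C:9]2([O:1][CH3:5])C[N:6]12` the methyl group stands on O1, and N6 is bonded to C9 across the ring. Three bonds change as drawn. N6-C9 forms. C5-O1 forms. C5-N6 breaks. The reacting atoms N6, C5, O1 and C9 make a ring of four atoms at the transition state.

On the methyl group, the forecaster pictured it roughly between nitrogen and oxygen at the transition state, and it reasoned that C5-N6 should be stretched beyond a normal single bond. On the bond across the ring, the forecaster argued that N6-C9 should be substantially formed at the transition state. It reasoned that the lone pair on nitrogen would have to help expel the methyl group, and that O1 would have to take up negative charge to capture it. On the height, the forecaster expected a very large barrier. It reasoned that a strong bond from carbon to nitrogen would be given up, that a carbonyl group would be destroyed, and that a cage would be built in one motion with poor alignment for the methyl transfer.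

The saddle point and the energies at B97-D3/def2-mSVP are those of the data set of Grambow, Pattanaik and Green: electronic energies in the gas phase, each side as the set optimised it. The set checked that the motion of the imaginary mode fits the bonds that change and reports no path followed down from the saddle point. Bond orders (Wiberg, IAO basis) and IAO charges are ours, at B3LYP-D3(BJ)/def2-SVP on the set's geometries, as is any energy named at that level.

The geometry comes before the energies. The saddle point of the calculation shows N6-C9 at 1.63 Å and C5-O1 at 2.15 Å and C5-N6 at 2.23 Å at the transition state. For scale, the calculation gives C5-N6 at 1.45 Å in the reactant. On the other side it gives N6-C9 at 1.50 Å in the product and C5-O1 at 1.43 Å. The bond orders describe the same picture at the saddle point: the calculation gives N6-C9 with a bond order of 0.60 at the transition state, C5-O1 with a bond order of 0.36 and C5-N6 with a bond order of 0.42. The carbonyl bond appears there as C9-O1 with a bond order of 1.26. Expressed as shares of each bond's change: N6-C9 has made 70% of its change in bond order, C5-N6 has made 60% of its change in bond order, and C5-O1 has made 38% of its change in bond order. On the two forming bonds: at the transition state, N6-C9 is further along than C5-O1. On the two bonds to the methyl carbon: C5-N6 is further along than C5-O1 at the transition state. Over all three, the three forming and breaking bonds have made 56% of their change in bond order on average at the transition state.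

The charges speak to the oxygen atom. The calculation gives a charge of -0.36 e on O1 in the reactant. At the saddle point it gives a charge of -0.55 e on O1 at the transition state and a charge of -0.33 e on N6.

Now the energies. The calculation gives a barrier above the reactant that comes to 101.4 kcal/mol. Between the two sides it gives a reaction energy that comes to 36.1 kcal/mol. For the way back it gives a 65.2 kcal/mol reverse barrier above the product. A second value for the forward climb is a barrier above the reactant at B3LYP-D3(BJ)/def2-SVP//B97-D3/def2-mSVP that comes to 112.7 kcal/mol.

What remains is the comparison, item by item. On the bond across the ring: the blind forecast of 1.75 Å for N6-C9 at the transition state is 0.12 Å longer than the calculated value and counts as a hit. On the bond from the methyl group to nitrogen: the forecast of 2.05 Å for C5-N6 is 0.18 Å shorter than the calculated value. On the position of the saddle point: the blind forecast that the transition state would be late does not hold: the saddle point is central. On the height: the blind forecast of 76.0 kcal/mol for the barrier lies 25.4 kcal/mol under the calculated value.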